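`COCc1ccc[c:4]([C:9](=O)[N:8]=[N+:5]=[N-:6])c1`

Start with the acyl azide on the left. Ring carbon C4 carries the carbonyl carbon C9, C9 carries N8, and N8 opens the azide chain N8, N5, N6. A methoxymethyl group stands meta to C4 on the same ring. The step as drawn is `COCc1ccc[c:4]([C:9](=O)[N:8]=[N+:5]=[N-:6])c1>>COCc1ccc[c:4]([N:8]=[C:9]=O)c1.[N:5]#[N:6]`. The step drawn here, read from left to right, is a Curtius rearrangement. Comparing the two sides, C4-C9 breaks, N8-N5 breaks and C4-N8 forms, so the ring moves from C9 to N8, and N5 with N6 leaves as dinitrogen.

From the structures alone the forecaster reasoned that the aryl ring should be a good group to migrate. The forecaster assumed that the methoxymethyl group would leave the ring behaving like plain phenyl. The forecaster judged that azides of this kind should rearrange on mild heating and that the barrier should match. The forecaster expected a strongly downhill step because a fragile azide would give the very stable triple bond of dinitrogen and an isocyanate conjugated with the ring.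

How high is the climb, then? What follows is electronic energy at ωB97M-V/def2-TZVP on geometries from B3LYP-D3(BJ)/def2-SVP in the gas phase wherever nothing else is named, with each barrier counted from the reactant at its lowest located minimum. At the saddle point the calculation finds a barrier of 31.8 kcal/mol in electronic energy above the reactant at its lowest located minimum at ωB97M-V/def2-TZVP//B3LYP-D3(BJ)/def2-SVP in the gas phase. On this height, the blind forecast of 28.0 kcal/mol for the barrier in electronic energy above the reactant at its lowest located minimum at ωB97M-V/def2-TZVP//B3LYP-D3(BJ)/def2-SVP in the gas phase came out 3.8 kcal/mol too low.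

Including zero-point energy yields a barrier of 28.6 kcal/mol in electronic energy with zero-point energy above the reactant at its lowest located minimum at ωB97M-V/def2-TZVP//B3LYP-D3(BJ)/def2-SVP in the gas phase. Turning to enthalpy, the calculation has a barrier of 29.2 kcal/mol in enthalpy above the reactant at its lowest located minimum at ωB97M-V/def2-TZVP//B3LYP-D3(BJ)/def2-SVP in the gas phase. Free energy with harmonic vibrations then stands at a barrier of 27.4 kcal/mol in free energy (harmonic, 1 atm) above the reactant at its lowest located minimum at ωB97M-V/def2-TZVP//B3LYP-D3(BJ)/def2-SVP in the gas phase. Treating the low modes after Grimme gives a barrier of 27.9 kcal/mol in free energy (low modes after Grimme, 1 atm) above the reactant at its lowest located minimum at ωB97M-V/def2-TZVP//B3LYP-D3(BJ)/def2-SVP in the gas phase. The standard state of a free energy says at which pressure or concentration each species is taken to be present. A switch to the molar standard state brings a barrier of 27.4 kcal/mol in free energy (harmonic, 1 M) above the reactant at its lowest located minimum at ωB97M-V/def2-TZVP//B3LYP-D3(BJ)/def2-SVP in the gas phase, and the same switch with the low-mode treatment brings a barrier of 27.9 kcal/mol in free energy (low modes after Grimme, 1 M) above the reactant at its lowest located minimum at ωB97M-V/def2-TZVP//B3LYP-D3(BJ)/def2-SVP in the gas phase.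

Now hold the geometries fixed and vary only the method. With the saddle point and the minima on both sides kept as optimised at B3LYP-D3(BJ)/def2-SVP, the barrier in electronic energy above the reactant at its lowest located minimum in the gas phase comes to 40.9 kcal/mol at B3LYP-D3(BJ)/def2-SVP, 36.1 kcal/mol at M06-2X/def2-TZVP, 45.8 kcal/mol at PBE0-D3(BJ)/def2-SVP, 35.7 kcal/mol at ωB97X-D/6-311+G(d,p) and 31.8 kcal/mol at ωB97M-V/def2-TZVP. Set against the method of the geometries themselves, in electronic energy in the gas phase, the change from B3LYP-D3(BJ)/def2-SVP to M06-2X/def2-TZVP//B3LYP-D3(BJ)/def2-SVP lowers the barrier, counted from the reactant at its lowest located minimum, by 4.9 kcal/mol. Next in line, in electronic energy in the gas phase, the change from B3LYP-D3(BJ)/def2-SVP to PBE0-D3(BJ)/def2-SVP//B3LYP-D3(BJ)/def2-SVP raises the barrier, counted from the reactant at its lowest located minimum, by 4.9 kcal/mol. Then in electronic energy in the gas phase, the change from B3LYP-D3(BJ)/def2-SVP to ωB97X-D/6-311+G(d,p)//B3LYP-D3(BJ)/def2-SVP lowers the barrier, counted from the reactant at its lowest located minimum, by 5.3 kcal/mol.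

The step has a reaction energy of -47.0 kcal/mol in electronic energy between the minima at the two ends of the path at B3LYP-D3(BJ)/def2-SVP in the gas phase. It also has a reaction energy of -55.0 kcal/mol in electronic energy between the minima at the two ends of the path at ωB97M-V/def2-TZVP//B3LYP-D3(BJ)/def2-SVP in the gas phase. Last stands a reaction energy of -53.0 kcal/mol in electronic energy between the separate, relaxed molecules of the two sides at ωB97M-V/def2-TZVP//B3LYP-D3(BJ)/def2-SVP in the gas phase. The blind forecast of -35.0 kcal/mol for the reaction energy in electronic energy between the separate, relaxed molecules of the two sides at ωB97M-V/def2-TZVP//B3LYP-D3(BJ)/def2-SVP in the gas phase came out 18.0 kcal/mol too high.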